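Let us take this case together, and begin with what the forecaster could see. It had the two drawn structures, `C[O:5][C:7]1(O)C[N:3]=[C:2]1N` and `C[O:5][C:2]1(N)[N:3]2C[C:7]21O`, the list of bonds that change, and the method to be used. It had no length, no charge and no energy from the calculation.

What do the drawings alone tell you? The reactant is a ring of four atoms. C7 carries a hydroxyl group and the methoxy oxygen O5. C2 carries an amino group and is drawn with a double bond to N3. In the product the methoxy group stands on C2. Read the changes off one by one: C7-O5 breaks, C2-O5 forms, C7-N3 forms. The bond C2-N3 drops to a single bond. The product is bicyclic, and C7 and N3 belong to both of its three-membered rings. The reacting atoms C7, O5, C2 and N3 form a ring of four atoms at the transition state.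

Now the reasoning of the forecaster. It reasoned that the bicyclic product should lie well above the reactant in energy. From that it expected a transition state that looks like the product, a late one. The forecaster pictured the methoxy group moving from C7 to its neighbour C2. It thought that the amino group would help N3 to attack C7 and would help C2 to take up the oxygen. It thought that the hydroxyl group would steady the positive character at C7 as O5 departs. Even so, the forecaster argued that closing two small rings while a carbon-oxygen bond is given up should be costly, and it expected a high barrier. For a late transition state it expected both new bonds to be fairly short already.

What does the saddle point look like? The calculation gives 1.98 Å for C7-N3 and 1.82 Å for C2-O5 and 2.25 Å for C7-O5 at the transition state. For scale, the path starts with C7-O5 at 1.40 Å at the reactant end of the path, and it finishes with C7-N3 at 1.52 Å at the product end of the path and C2-O5 at 1.38 Å.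

How far has each bond gone? A word on the measures: charges are IAO charges and bond orders are Wiberg bond orders in the IAO basis, at B3LYP-D3(BJ)/def2-SVP. By these measures, C7-O5 has made 83% of its change in bond order at the transition state, while C2-O5 has made 40% of its change in bond order. For the ring closure, C7-N3 has made 24% of its change in bond order. The calculation adds that on average the three forming and breaking bonds stand at 49% of their change in bond order. As for the sequence, along the path C7-O5 changes before C7-N3, and along the path C2-O5 lags behind C7-O5. And the number of stages? The calculation finds that the path has a single stage.

Where does the charge go? On the migrating oxygen the calculation gives O5 with a charge of -0.39 e at the reactant end of the path and then O5 with a charge of -0.54 e at the transition state. The carbon that O5 departs from shows C7 with a charge of 0.37 e at the reactant end of the path and C7 with a charge of 0.37 e at the transition state.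

Now you need the energies, and a convention for them: unless something else is named, an energy here is an electronic energy at ωB97M-V/def2-TZVP on geometries from B3LYP-D3(BJ)/def2-SVP in the gas phase, and a barrier is counted from the minimum at the reactant end of the path. The calculation gives a 70.9 kcal/mol barrier in electronic energy above the minimum at the reactant end of the path at ωB97M-V/def2-TZVP//B3LYP-D3(BJ)/def2-SVP in the gas phase. Between the two ends it gives a reaction energy of 28.2 kcal/mol in electronic energy between the minima at the two ends of the path at ωB97M-V/def2-TZVP//B3LYP-D3(BJ)/def2-SVP in the gas phase.

That leaves the verdicts, item by item. On the height of the barrier: the blind forecast of 55.0 kcal/mol for the barrier in electronic energy above the minimum at the reactant end of the path at ωB97M-V/def2-TZVP//B3LYP-D3(BJ)/def2-SVP in the gas phase came out 15.9 kcal/mol too low. On the position of the transition state: the blind forecast that the transition state would be late does not hold: the transition state is central. On the ring-closing bond: the blind forecast of 1.88 Å for C7-N3 at the transition state came out 0.10 Å too short, which counts as a hit. On the bond to the migrating oxygen: the forecast of 1.98 Å for C2-O5 came out 0.16 Å too long.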